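`CN(C)C(=O)[C@H:5]1[CH2:3][C@@H:11]2[CH:6]=[CH:7][C@H:2]1[CH:4]=[CH:1]2`

The dimethylamide group sits on C5, joined to it through its carbonyl carbon. C5 carries one hydrogen and has two ring neighbours: C3, a methylene carbon, and C2, a ring-junction carbon with one hydrogen. C3 is bonded to C11, the second ring-junction carbon, which also carries one hydrogen. C11 is bonded to C6 and C1, and C2 is bonded to C7 and C4. The double bonds C6-C7 and C4-C1 link those neighbours. Three bridges of two carbons thus span C2 and C11, and any two of the bridges make a six-membered ring with the junction carbons.

What does the step do to this bicycle? The reaction as drawn is `CN(C)C(=O)[C@H:5]1[CH2:3][C@@H:11]2[CH:6]=[CH:7][C@H:2]1[CH:4]=[CH:1]2>>CN(C)C(=O)[CH:5]=[CH2:3].[cH:11]1[cH:6][cH:7][cH:2][cH:4][cH:1]1`. One molecule stands on the left and two stand on the right: an alkene carrying the dimethylamide group, and a ring of six carbons.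

Which bonds have to go? The saturated bridge is tied to the junction carbons by two links, C11-C3 and C2-C5. Both break. No link between two atoms that were apart on the left appears on the right, and every other change is one of bond order.

What becomes of the bridge that leaves? C5 and C3 stay joined, and C5-C3 rises to a double bond. The dimethylamide group stays on C5, and C3 becomes the methylene end of the alkene.

And what of the six carbons that remain? C11, C6, C7, C2, C4 and C1 already form a six-membered ring in the bicycle, with two double bonds and two saturated carbons. On the right the same ring stands as a molecule of its own, with one hydrogen on each carbon. The dimethylamide group stands on none of these six atoms.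

How high is the saddle point between the bicycle and the two molecules on the right?

Each number in a solvent rests on single points at the gas-phase geometries, in electronic energy at B3LYP-D3(BJ)/def2-SVP, and is set against the gas phase; the barrier is counted from the minimum at the reactant end of the path; up to 0.5 kcal/mol counts as about the same. For the loss of the alkene from the bicycle, the calculation finds a barrier of 22.6 kcal/mol in the gas phase.

Acetonitrile lowers the barrier by 0.1 kcal/mol in the conductor-like model and raises it by 0.2 kcal/mol in SMD: both count as about the same as in the gas phase. Toluene lowers the barrier by 0.1 kcal/mol in the conductor-like model and raises it by 0.2 kcal/mol in SMD: both count as about the same as in the gas phase. Acetonitrile and toluene leave the barrier about where the other does, 0.0 kcal/mol apart, both in the conductor-like model.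

Charges are IAO charges. The labelled atoms are the eight carbons of the bicycle as drawn, C1 to C7 and C11: C11-C3 and C2-C5 break, C5-C3 rises to a double bond, and C11-C6, C11-C1, C7-C2, C2-C4, C6-C7 and C4-C1 become the bonds of the ring of six carbons on the right. At the transition state the labelled atoms bear about as much charge, signs aside, as at the reactant end of the path. In every 100 steps computed alike whose labelled atoms bear about as much charge, signs aside, at the transition state, acetonitrile in the conductor-like model lowers the barrier in 46, raises it in 18 and leaves it about the same in 36: this step belongs to the 36 with about the same barrier; in SMD acetonitrile leaves this step's barrier about the same. This step's gas-phase barrier is better taken from ωB97M-V/def2-TZVP, which on the same geometries gives 29.9 kcal/mol.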